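The reactant `[H]/[N:1]=[C:2](\C)[NH:6][CH2:4][CH:3](C)C` is built around C2, which bears a methyl group and two nitrogens. N1 is joined to C2 by a double bond and carries one hydrogen. N6 is joined to C2 by a single bond and carries one hydrogen and the methylene carbon C4. C4 is joined to C3, and C3 bears two methyl groups and the hydrogen H3. The chain that runs from N1 through C2, N6 and C4 to C3 thus ends at the carbon that holds H3.

The step under study is `[H]/[N:1]=[C:2](\C)[NH:6][CH2:4][CH:3](C)C>>C[C:3](C)=[CH2:4].[H]/[N:6]=[C:2](\C)[NH2:1]`. On the right stand two molecules: `[CH2:4]=[C:3](C)C`, with its double bond between C3 and C4, and `[H]/[N:6]=[C:2](\C)[NH2:1]`, with its double bond between C2 and N6. H3 moves from C3 to N1: N1-H3 forms and H3-C3 breaks. N6-C4 breaks as well. C3-C4 rises to a double bond, C2-N6 rises to a double bond, and C2-N1 drops to a single bond. On the right-hand side N1 carries two hydrogens and N6 carries one. The methyl group on C2 stays on C2, and the two methyl groups on C3 stay on C3. At the transition state the reacting atoms N1, C2, N6, C4, C3 and H3 form a ring of six atoms.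

Several questions are open. Does the path pass through an intermediate? Where along the path does the transition state lie, and how high is it? Do the bonds change together or one after the other? How does the product end compare in energy with the reactant end?

The answers come from the computed path. Energies are given in electronic energy at B3LYP-D3(BJ)/def2-SVP in the gas phase, unless something else is named, and a barrier is counted from the minimum at the reactant end of the path. Bond orders are Wiberg bond orders in the IAO basis and charges are IAO charges. Positions are counted within the stretch of the path in which the bonds change. The atoms to look at are H3, with its two neighbours C3 and N1, and the pair N6 and C4. 2% into the stretch of the path in which the bonds change, the electronic energy at B3LYP-D3(BJ)/def2-SVP in the gas phase stands at 13.1 kcal/mol above the minimum at the reactant end of the path; N1-H3 is 1.88 Å long (bond order 0.06), H3-C3 is 1.09 Å long (0.86), N6-C4 is 1.48 Å long (0.98).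

As for intermediates, the path runs in one stage. The next place to look at is the saddle point. The transition state comes at 66% of the stretch of the path in which the bonds change, and judged by how far the bond changes have come, the transition state is central. How high is this saddle point? The calculation gives a barrier in electronic energy above the minimum at the reactant end of the path at B3LYP-D3(BJ)/def2-SVP in the gas phase that comes to 53.5 kcal/mol. Beside it stands a barrier in electronic energy above the minimum at the reactant end of the path at ωB97M-V/def2-TZVP//B3LYP-D3(BJ)/def2-SVP in the gas phase that comes to 59.1 kcal/mol.

The three bonds in view are now taken one at a time. N1-H3 is half changed at 62% of the stretch of the path in which the bonds change, H3-C3 is half changed at 61% of that stretch, and N6-C4 is half changed at 69% of that stretch. At the saddle point the same bonds are compared pair by pair. At the transition state, H3-C3 and N1-H3 are about equally far along. N1-H3 is further along than N6-C4 at the transition state, and at the transition state, H3-C3 is further along than N6-C4.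

The same atoms can be looked at once more on the product side of the saddle point. 99% into the stretch of the path in which the bonds change, the electronic energy at B3LYP-D3(BJ)/def2-SVP in the gas phase stands at 35.3 kcal/mol above the minimum at the reactant end of the path; N1-H3 is 1.02 Å long (bond order 0.87), H3-C3 is 2.05 Å long (0.03), N6-C4 is 2.24 Å long (0.13). At 99% of that stretch the path is not yet at its end: the energy there lies 20.5 kcal/mol above the minimum at the product end of the path. The step has a reaction energy in electronic energy between the minima at the two ends of the path at B3LYP-D3(BJ)/def2-SVP in the gas phase that comes to 14.8 kcal/mol.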